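Student: How high is the barrier for moving a ring hydrogen in `Nc1cc[nH]c1` from one carbon to its neighbour, and what does the transition state look like?

Tutor: Let us begin with somebody who saw only the drawn structures and had to guess. The forecaster thought at once of a shift of one hydrogen between two neighbouring ring carbons. The drawing says what must happen. In `Nc1c[nH:5][cH:4][cH:7]1>>NC1=[C-:7][CH2:4][NH:5][CH+]1` the hydrogen H7 starts on C7, and C4 is the ring carbon next to the ring nitrogen N5. The C7-H7 bond breaks. The C4-H7 bond forms. H7, C7 and C4 make up a ring of three atoms at the transition state, and the product `NC1=[C-:7][CH2:4][NH:5][CH+]1` is drawn with a negative formal charge on C7 and a positive one on the carbon at the other side of N5.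

The forecaster pictured H7 bridging the two carbons, partly bonded to both. It reasoned that such a shift should be costly because the hydrogen would have a single orbital with which to span two centres. The forecaster argued that the cost would be raised further because C4 would end up saturated and the ring could no longer keep its cyclic sextet. In the forecaster's view the amino group next to C7 should give no help to the negative character growing there. The forecaster held that the lone pair of N5 would steady the positive side only in part. The forecaster concluded that the product should lie high above the reactant, so the transition state should look like the product. It expected the new bond to C4 to be already rather short and the old bond to C7 to be clearly stretched.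

Now to the geometry that the calculation gives. The hydrogen starts with C7-H7 at 1.09 Å at the reactant end of the path, and the path closes with C4-H7 at 1.11 Å at the product end of the path. At the saddle point, C7-H7 at the transition state, 1.46 Å, is longer than C4-H7, 1.22 Å. The calculation finds a single imaginary frequency of 922i cm-1 there, and C7-H7 makes up 81% of the stretching of the two forming and breaking bonds in the imaginary mode.

Lengths are one measure of a bond; a second needs a definition: by bond order is meant the Wiberg bond order in the IAO basis, by charge the IAO charge, at B3LYP-D3(BJ)/def2-SVP. The calculation gives a bond order of 0.59 for C4-H7 at the transition state and a bond order of 0.31 for C7-H7. On that scale, the two forming and breaking bonds have made 67% of their change in bond order on average. The charges can be followed too: the calculation puts -0.25 e on C7 at the reactant end of the path and then -0.36 e on C7 at the transition state. As for the course of the whole event, the path runs in one stage.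

Now the question of energy comes up. A word on the convention: what follows is electronic energy at ωB97M-V/def2-TZVP on geometries from B3LYP-D3(BJ)/def2-SVP in the gas phase wherever nothing else is named, with each barrier counted from the minimum at the reactant end of the path. The calculation gives a 70.0 kcal/mol barrier in electronic energy above the minimum at the reactant end of the path at ωB97M-V/def2-TZVP//B3LYP-D3(BJ)/def2-SVP in the gas phase. For the change from one minimum to the other it gives a reaction energy of 60.9 kcal/mol in electronic energy between the minima at the two ends of the path at ωB97M-V/def2-TZVP//B3LYP-D3(BJ)/def2-SVP in the gas phase. You may ask how the choice of method bears on the climb: on this one geometry the barrier in electronic energy above the minimum at the reactant end of the path in the gas phase comes to 72.8 kcal/mol at B3LYP-D3(BJ)/def2-SVP, 72.1 kcal/mol at M06-2X/def2-TZVP and 70.0 kcal/mol at ωB97M-V/def2-TZVP.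

With that we can go through the guesses one by one. On the height of the climb, the blind forecast of 64.0 kcal/mol for the barrier in electronic energy above the minimum at the reactant end of the path at ωB97M-V/def2-TZVP//B3LYP-D3(BJ)/def2-SVP in the gas phase came out 6.0 kcal/mol too low. On the bond to C4, the blind forecast of 1.30 Å for C4-H7 at the transition state came out 0.08 Å too long, which counts as a hit. On the bond to C7, the forecast of 1.40 Å for C7-H7 came out 0.06 Å too short, which counts as a hit. On the place of the saddle point along the path, the blind forecast that the transition state would be late holds: this is a late transition state.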